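In `CC(C)C[C:6](=O)[O:1][C-:8]=[NH2+:9]` the acyl carbon C6 carries an isobutyl chain, its own carbonyl oxygen and the bridging oxygen O1. O1 is bonded in turn to C8, which is drawn with a negative formal charge and a double bond to N9. N9 bears two hydrogens and a positive formal charge. C8 has no further neighbour beyond O1 and N9.

What has to happen to reach `CC(C)C[C:6](=O)[C:8](=[O:1])[NH2:9]`? The acyl group moves from oxygen to carbon. C8-C6 forms and C6-O1 breaks. In the drawn structures C8-O1 rises to a double bond and C8-N9 drops to a single bond, and both formal charges are gone. The product has two carbonyl groups side by side, the second of them part of a primary amide.

Which atoms take part at the saddle point? C6 leaves O1 for C8, and O1 and C8 stay joined throughout, so the reacting atoms at the saddle point form a ring of three atoms: C6, O1 and C8.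

Where do the geometries come from? The saddle point and the minima on both sides were optimised at B3LYP-D3(BJ)/def2-SVP in the gas phase, and each other level is a single point on those geometries. As for the convention, barriers are counted from the minimum at the reactant end of the path; unless something else is named they are given in electronic energy, in the gas phase, at B3LYP-D3(BJ)/def2-SVP.

How far does the barrier move when the dispersion term is left away and the basis set is kept? The calculation finds that going from B3LYP-D3(BJ)/def2-SVP to B3LYP/def2-SVP//B3LYP-D3(BJ)/def2-SVP, in electronic energy in the gas phase, moves the barrier, counted from the minimum at the reactant end of the path, by 0.7 kcal/mol, which counts as about the same.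

What does the change to the other named level do? Here the calculation finds that going from B3LYP-D3(BJ)/def2-SVP to ωB97M-V/def2-TZVP//B3LYP-D3(BJ)/def2-SVP, in electronic energy in the gas phase, raises the barrier, counted from the minimum at the reactant end of the path, by 1.7 kcal/mol.

How high is the barrier itself at each of the three levels? According to the calculation, the barrier in electronic energy above the minimum at the reactant end of the path in the gas phase, always with the saddle point and the minima on both sides as optimised at B3LYP-D3(BJ)/def2-SVP, comes to 19.2 kcal/mol at B3LYP-D3(BJ)/def2-SVP, 18.5 kcal/mol at B3LYP/def2-SVP and 20.9 kcal/mol at ωB97M-V/def2-TZVP.

What does the step release or cost between its two minima? At the geometry's own level the calculation gives a reaction energy of -40.2 kcal/mol in electronic energy between the minima at the two ends of the path at B3LYP-D3(BJ)/def2-SVP in the gas phase. The second level yields a reaction energy of -39.9 kcal/mol in electronic energy between the minima at the two ends of the path at B3LYP/def2-SVP//B3LYP-D3(BJ)/def2-SVP in the gas phase. The third yields a reaction energy of -36.4 kcal/mol in electronic energy between the minima at the two ends of the path at ωB97M-V/def2-TZVP//B3LYP-D3(BJ)/def2-SVP in the gas phase.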